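As drawn, the reactant `C=[C:1](/[CH:6]=[N:7]/C)[N:8](C)C` is an open chain. C1 carries three things: a methylene end, the dimethylamino nitrogen N8, and the carbon C6. C6 bears one hydrogen and is doubly bonded to N7, which carries a methyl group. N8 holds two methyl groups of its own.

What must happen to reach the product `C=[C:1]1[CH-:6][N:7](C)[N+:8]1(C)C`? The bond N8-N7 forms, so a four-membered ring closes. In the drawn product N8 has four substituents and a formal positive charge, and C6 has a formal negative charge. The bond C6-N7 drops to a single bond.

How hard should this be? The forecaster reasoned that the amino lone pair would have to give up its conjugation with the chain to reach N7. It argued that an imine nitrogen should be a poor place for a nucleophile to attack, and, mistakenly, that the negative charge would end on a carbon with no group to take it up; in fact C6 is allylic in the product, so the charge can spread onto the methylene end. The forecaster thought that the small ring and the separation of charge with no surrounding medium should place the product high above the reactant. A very large barrier was therefore expected.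

Where on the path should the saddle point lie, and what shape should the path have? The forecaster inferred that a transition state leading to so costly a product should look like that product, with the two nitrogen atoms already close. It reasoned that one bond forms and that the electron shift should go along with it, so a single continuous ascent through one transition state was expected.

Now the calculation, and two conventions to begin with. For the energies, the level is B3LYP-D3(BJ)/def2-SVP in the gas phase and the energies are given in electronic energy, unless something else is named; a barrier is counted from the minimum at the reactant end of the path. For the bonding, by bond order is meant the Wiberg bond order in the IAO basis, by charge the IAO charge.

Where do the two nitrogen atoms stand at the start of the stretch that matters? In the calculation, 5% into the stretch of the path in which the bonds change, the electronic energy at B3LYP-D3(BJ)/def2-SVP in the gas phase stands at 55.1 kcal/mol above the minimum at the reactant end of the path; N8-N7 is 2.18 Å long (bond order 0.06).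

The next thing to look at is the top of the profile. The path passes over a barrier of 86.4 kcal/mol in electronic energy above the minimum at the reactant end of the path at B3LYP-D3(BJ)/def2-SVP in the gas phase. A single-point energy on the same geometries yields a barrier of 86.6 kcal/mol in electronic energy above the minimum at the reactant end of the path at ωB97M-V/def2-TZVP//B3LYP-D3(BJ)/def2-SVP in the gas phase. On the height, the blind forecast of 45.0 kcal/mol for the barrier in electronic energy above the minimum at the reactant end of the path at B3LYP-D3(BJ)/def2-SVP in the gas phase came out 41.4 kcal/mol too low.

Where along the stretch is this top reached? According to the computed path, the transition state comes at 79% of the stretch of the path in which the bonds change. The blind forecast that the transition state would be late holds: judged by how far the bond changes have come, the transition state is late.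

Do the changes come in one go or in separate episodes? As to the form of the path, the forecast that the path would run in one stage holds: along the path the bonds change in one stage.

What remains is the product end, where the distance between N8 and N7 and the energy beyond the saddle point are the things to read. There, 100% into the stretch of the path in which the bonds change, the electronic energy at B3LYP-D3(BJ)/def2-SVP in the gas phase stands at 83.9 kcal/mol above the minimum at the reactant end of the path; N8-N7 is 1.59 Å long (bond order 0.88).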